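Let us put the step on the board: `[CH2:4]=[N+:5]=[N-:9].CC(C)(C)[CH:3]=[C:8](C)C>>CC(C)(C)[C@@H:3]1[N:9]=[N:5][CH2:4][C:8]1(C)C`. Two bonds have to be made, C4-C8 and N9-C3. Neither of them exists in the separate molecules. C4-N5 drops to a single bond, and C8-C3 drops to a single bond as well. C3 carries the tert-butyl group, and C8 carries two methyl groups. The new ring, as drawn in the product, has five atoms: C3, N9, N5, C4 and C8. As drawn, from left to right, this step is a 1,3-dipolar cycloaddition of a diazo compound to an alkene.

Now, how high is the barrier of this step? One saddle point sits on the board, yet we can quote several numbers for it. Which kind of energy do we mean, and from which zero do we count?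

We fix our terms: unless something else is named, barriers are counted from the separated molecules and given in electronic energy, in the gas phase, at ωB97M-V/def2-TZVP//B3LYP-D3(BJ)/def2-SVP. On those terms the calculation gives a 20.4 kcal/mol barrier above the separated molecules, in electronic energy at ωB97M-V/def2-TZVP//B3LYP-D3(BJ)/def2-SVP in the gas phase.

Let us go along the kinds of energy one at a time, starting from that bare number. The vibrational ground state comes in next, and we write down a 22.4 kcal/mol barrier above the separated molecules, in electronic energy with zero-point energy at ωB97M-V/def2-TZVP//B3LYP-D3(BJ)/def2-SVP in the gas phase. The next entry on the board is a 21.3 kcal/mol barrier above the separated molecules, in enthalpy at ωB97M-V/def2-TZVP//B3LYP-D3(BJ)/def2-SVP in the gas phase.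

The free energy of activation is the free energy of the saddle point minus that of the starting species, at one temperature and one standard state.

For this quantity we have a 34.8 kcal/mol barrier above the separated molecules, in free energy (harmonic, 1 atm) at ωB97M-V/def2-TZVP//B3LYP-D3(BJ)/def2-SVP in the gas phase. The treatment of the low modes is a choice of its own, and the other treatment brings us to a 34.9 kcal/mol barrier above the separated molecules, in free energy (low modes after Grimme, 1 atm) at ωB97M-V/def2-TZVP//B3LYP-D3(BJ)/def2-SVP in the gas phase. The standard state is a further choice. Changing it gives a 32.9 kcal/mol barrier above the separated molecules, in free energy (harmonic, 1 M) at ωB97M-V/def2-TZVP//B3LYP-D3(BJ)/def2-SVP in the gas phase, and changing both choices gives a 33.0 kcal/mol barrier above the separated molecules, in free energy (low modes after Grimme, 1 M) at ωB97M-V/def2-TZVP//B3LYP-D3(BJ)/def2-SVP in the gas phase.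

Now the zero. So far we have counted from the two molecules apart. They can also meet in a complex at the reactant end of the path, and that minimum is a starting point of its own. This zero gives a 24.2 kcal/mol barrier above the complex of the two partners, in electronic energy at ωB97M-V/def2-TZVP//B3LYP-D3(BJ)/def2-SVP in the gas phase. Beside it we write a 29.8 kcal/mol barrier above the complex of the two partners, in free energy (harmonic, 1 M) at ωB97M-V/def2-TZVP//B3LYP-D3(BJ)/def2-SVP in the gas phase.

How far apart do the two zeros lie? Counted from the complex of the two partners the barrier in electronic energy at B3LYP-D3(BJ)/def2-SVP in the gas phase is 5.3 kcal/mol higher than counted from the separated molecules. Keep basis-set superposition in mind: with a double-zeta basis, partners that sit close use each other's basis functions, so the complex and the saddle point both come out a few kcal/mol too low relative to the separated molecules.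

Where does the step lead? The calculation reaches a reaction energy that comes to -26.4 kcal/mol between the minima at the two ends of the path, in electronic energy at B3LYP-D3(BJ)/def2-SVP in the gas phase. The step ends in a reaction energy that comes to -33.6 kcal/mol between the minima at the two ends of the path, in electronic energy at ωB97M-V/def2-TZVP//B3LYP-D3(BJ)/def2-SVP in the gas phase.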